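`C[CH:2]([C:1](=O)O)[CH2:6][O:7]C=O`

The bonds to be made and broken run among C1, C2, C6 and O7 in this reaction: `C[CH:2]([C:1](=O)O)[CH2:6][O:7]C=O>>C[CH:2]=[CH2:6].O=C[O:7][C:1](=O)O`. The bonds that change in this step: a carbon-oxygen bond forms, a carbon-carbon bond breaks, a carbon-oxygen bond breaks and a carbon-carbon single bond becomes a double bond; the members of its class, steps that start from one molecule, drawn from two public data sets and recomputed here, share this pattern. The class takes in which changing bonds share an atom and leaves out all else in a structure; in size the members go up to 10 non-hydrogen atoms.

The starting molecule `C[CH:2]([CH2:6][O:7]C=O)[C:1](=O)O` is a small carboxylic acid with a formate ester on its side chain. C1 is the acid carbon, bearing a carbonyl oxygen and a hydroxyl group. C2, joined to C1, is a carbon that carries a methyl group and one hydrogen. C6 is a methylene carbon, joined by single bonds to C2 on one side and to O7 on the other. O7 is the ester oxygen, and its second neighbour is the formyl carbon. In this step C2-C1 breaks and C6-O7 breaks, while C1-O7 forms between the acid carbon and the ester oxygen. At the saddle point the reacting atoms C1, C2, C6 and O7 form a ring of four atoms. Two molecules come out of the step. One is propene, `[CH2:6]=[CH:2]C`, in which C2-C6 is the new double bond, with the methyl group on C2 and two hydrogens on C6. The other is `O=C[O:7][C:1](=O)O`, in which O7 bears the formyl group on one side and C1 on the other.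

Both barriers are electronic energies in the gas phase, counted from the minimum at the reactant end of the path, on geometries from B3LYP-D3(BJ)/def2-SVP. +2.6 kcal/mol: by so much this step's barrier moves from B3LYP-D3(BJ)/def2-SVP, 73.5 kcal/mol, to ωB97M-V/def2-TZVP, 76.1 kcal/mol. Over 343 steps of the class, computed alike, that change has a median of +3.6 kcal/mol; its middle eight tenths run from +0.9 kcal/mol to +6.6 kcal/mol: this step lies inside that span. A next step of this class computed alike: its barrier at B3LYP-D3(BJ)/def2-SVP plus the class's median, give or take 3.0 kcal/mol, is what to expect at ωB97M-V/def2-TZVP: it held in eight of ten or more of these steps. Left as it stands, this step's 73.5 kcal/mol at B3LYP-D3(BJ)/def2-SVP lies 2.6 kcal/mol from its barrier at ωB97M-V/def2-TZVP; once the median is added the distance is 1.0 kcal/mol (the sum: 77.1 kcal/mol): within the allowance. This step belongs to the 343 steps counted.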